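`F[C:6]([CH:4]=[CH2:3])=[CH2:5].O=C/[CH:7]=[CH:8]/C(F)(F)F`

A fluorine atom sits on C6 of the diene `F[C:6]([CH:4]=[CH2:3])=[CH2:5]`, an inner carbon of the chain that is bonded to the methylene end C5. The other inner carbon, C4, carries one hydrogen and is bonded to the second methylene end, C3. Neither methylene end bears a substituent. The chain thus runs C5, C6, C4, C3, with double bonds at C6-C5 and C3-C4 and a single bond at C4-C6 between them. The alkene `O=C/[CH:7]=[CH:8]/C(F)(F)F` has one hydrogen on each of its two reacting carbons, and its two groups stand trans across the double bond C8-C7. C7 bears a formyl group, and C8 bears a trifluoromethyl group. Two bonds form in the reaction: C3-C8 closes between one methylene end and the carbon with the trifluoromethyl group, and a new bond C5-C7 joins the other methylene end to the carbon with the formyl group. In the same step C3-C4, C6-C5 and C8-C7 each drop to a single bond, and C4-C6 rises to a double bond. At the transition state the reacting atoms form a ring of six atoms, exo, with the diene s-cis. The product `O=C[C@@H:7]1[CH2:5][C:6](F)=[CH:4][CH2:3][C@H:8]1C(F)(F)F` is a six-membered carbocycle, and its ring runs C7, C5, C6, C4, C3, C8. Its one ring double bond is C4-C6, and the fluorine atom remains on C6. C5 and C3 are now ring methylene groups. The formyl group remains on C7 and the trifluoromethyl group on C8, outside the ring, on two neighbouring ring carbons that are both stereocentres as drawn. C5 stands between C7 and the fluorine-bearing C6, and C3 stands between C8 and C4. A card of this reaction's class is counted over 50 reactions that we have computed ourselves, each with a path that joins its two ends; each is, as drawn, a Diels-Alder reaction; all of them are computed here along the path that puts the dienophile's carbonyl, cyano or nitro group exo (away from the diene's inner carbons) and places the carbon that bears it 1,3 to the diene's substituted carbon on the new ring, and pair a 2-substituted open-chain diene with an (E)-1,2-disubstituted alkene. At ωB97M-V/def2-TZVP//B3LYP-D3(BJ)/def2-SVP in the gas phase, all energies are electronic; a barrier counts from the separated molecules. On the card the middle eight tenths of the barriers run from 16.4 kcal/mol to 24.2 kcal/mol, around a median of 19.4 kcal/mol. As an estimate for a member left out, the median of the others has a mean absolute error of 2.6 kcal/mol; for 54% of the members it lies within two kcal/mol. Made without this reaction, the estimate is 19.4 kcal/mol. The barrier from the calculation itself is 15.7 kcal/mol. Against the card's middle eight tenths this barrier lies under the span's lower end. The estimate missed by 3.7 kcal/mol, too high; that is larger than the card's mean error of 2.6 kcal/mol. At the saddle point, for C3-C8 eight of ten of the card's reactions have 2.07 Å to 2.18 Å, the card estimates 2.13 Å, and the calculation gives 2.10 Å; for C5-C7 eight of ten of the card's reactions have 2.26 Å to 2.47 Å, the card estimates 2.38 Å, and the calculation gives 2.49 Å. By how far its bonds have changed, this is an early transition state.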